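Look at what sits on and next to the reacting atoms in `CC=[C:4]=[O:8].CO[C:9](C)=[C:2]=O>>C/C=[C:4]1/[O:8][C:2](=O)[C@@:9]1(C)OC`. In one reactant, `CC=[C:4]=[O:8]`, C4 is the middle carbon of a ketene. It carries O8 through a double bond, and through a second double bond it carries a carbon that bears one methyl group and one hydrogen. In the other reactant, `CO[C:9](C)=[C:2]=O`, C2 is the middle carbon of a second ketene, with an oxygen of its own. Next to it stands C9, the outer carbon, and this one bears a methoxy group and a methyl group. So what do you have in front of you? You have two ketenes, each with two double bonds in a row, and C9 carries no hydrogen at all.

Now read the product, `C/C=[C:4]1/[O:8][C:2](=O)[C@@:9]1(C)OC`, atom by atom. What has appeared? It has a four-membered ring with one oxygen in it. Walk round that ring and you meet C4, O8, C2 and C9. Which bonds are new? C9-C4 forms, from the outer carbon of the substituted ketene to the middle carbon of its partner. C2-O8 forms, from the middle carbon of that same ketene to the oxygen of its partner. What happens to the old double bonds? C9-C2 drops to a single bond, and C4-O8 drops to a single bond. And what remains as it was? The double bond from C4 to the carbon with the methyl group remains, now outside the ring, and C2 keeps its own oxygen as a carbonyl group. C9 ends up with four different substituents: the methoxy group, the methyl group, C2 and C4. All of these changes belong to the same step.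

No structure was relaxed in a solvent: each number there rests on single points at the gas-phase geometries and is set against the gas phase; energies are electronic, at B3LYP-D3(BJ)/def2-SVP, the barrier counted from the complex of the two partners; 0.5 kcal/mol or less counts as about the same. For this step the calculation finds a barrier of 18.7 kcal/mol in the gas phase. In the conductor-like model acetonitrile lowers the barrier by 0.5 kcal/mol and toluene lowers it by 0.2 kcal/mol: both count as about the same as in the gas phase. In SMD acetonitrile lowers the barrier by 0.5 kcal/mol and toluene lowers it by 0.1 kcal/mol: both count as about the same as in the gas phase. The conductor-like model and SMD lie within 0.5 kcal/mol of each other in the barrier, for each solvent. By charge is meant the IAO charge. The labelled atoms are C4 and O8 of the one ketene and C2 and C9 of the other: C9-C4 forms, C2-O8 forms, C9-C2 drops to a single bond and C4-O8 drops to a single bond. The labelled atoms bear 0.17 e more charge, whatever its sign, at the transition state than at the reactant end of the path. In every 100 steps computed alike whose labelled atoms bear over 0.10 e more charge, signs aside, at the transition state, acetonitrile in the conductor-like model lowers the barrier in 64, raises it in 16 and leaves it about the same in 20: this step belongs to the 20 with about the same barrier; in SMD acetonitrile leaves this step's barrier about the same.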